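Reading this drawing like any substrate, I start with the groups around the carbons that matter: `N#C[C:3]1=[C:11](C#N)[C@@:1]2(C3CCC3)[CH:8]=[CH:7][C@@H:10]1[CH2:5][CH2:6]2>>N#C[c:3]1[c:11](C#N)[c:1](C2CCC2)[cH:8][cH:7][cH:10]1.[CH2:5]=[CH2:6]`.

The step drawn here, read from left to right, is a retro-Diels-Alder loss of an alkene from a bicyclooctadiene to an arene.

The reactant `N#C[C:3]1=[C:11](C#N)[C@@:1]2(C3CCC3)[CH:8]=[CH:7][C@@H:10]1[CH2:5][CH2:6]2` has two bridgehead carbons, C1 and C10, and they are where the cage comes apart. C1 is a quaternary carbon carrying the cyclobutyl group, while C10 carries a single hydrogen. The two bridgeheads are therefore different as drawn, and both are drawn as defined stereocentres. The two cyano groups sit on C11 and C3, the alkene carbons next to those bridgeheads, one on each. The bridge that is lost is made of two methylene carbons, C5 and C6, with C6 attached to C1 and C5 attached to C10.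

Two bonds break: C1-C6, which starts from the quaternary carbon, and C10-C5, which starts from the carbon with the hydrogen. Between atoms that were apart in the reactant, nothing new is joined. C5-C6 rises to a double bond, and those two carbons leave as ethene, `C=C`. The carbons C1, C11, C3, C10, C7 and C8 make up the benzene ring of `N#C[c:3]1[cH:10][cH:7][cH:8][c:1](C2CCC2)[c:11]1C#N`, a ring drawn with alternating bonds all the way round, where the reactant has the separate double bonds C11-C3 and C7-C8. The product side has two molecules, and neither of them has a stereocentre.

Both reaction energies are taken between the separate, relaxed molecules of the two sides, the reactant side's energy being taken off the product side's; in this class one molecule becomes two; a single level serves throughout, B3LYP-D3(BJ)/def2-SVP in the gas phase, for geometries and harmonic frequencies too; 298.15 K, every species an ideal gas at 1 atm.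

For this step the calculation gives a reaction energy of 1.4 kcal/mol in electronic energy and of -15.4 kcal/mol in free energy: its correction is -16.8 kcal/mol.

-13.9 kcal/mol is the entropy term by itself: splitting one molecule into two trades vibration for translation and rotation; the rest of the correction, -2.9 kcal/mol, is zero-point energy and thermal enthalpy.

For the 8,144 computed steps of whatever class in which one molecule becomes two, the largest with 24 non-hydrogen atoms, around a median of -15.1 kcal/mol, four in five of the corrections lie from -17.1 kcal/mol to -13.3 kcal/mol; so a step of no known class is estimated by its electronic reaction energy less 15.1 kcal/mol, with 2.0 kcal/mol as the margin. The margin is too narrow for some kinds of splitting, though, which take off about 18 kcal/mol.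

In this one class 149 steps are counted: median correction -16.5 kcal/mol, four fifths of them between -17.0 kcal/mol and -15.8 kcal/mol; this step lies inside that range.

With the class known, take 16.5 kcal/mol off a further step's electronic reaction energy to get the one in free energy, with a margin of 0.7 kcal/mol, as far as that range reaches from the median; such a margin covers the correction alone and says nothing of how accurate either reaction energy is.

On this step the coarser rule gives -13.7 kcal/mol against -15.4 kcal/mol computed: 1.7 kcal/mol apart, inside the coarser rule's margin of 2.0 kcal/mol.

By the class's rule the estimate is 1.4 kcal/mol less 16.5 kcal/mol, or -15.1 kcal/mol: a gap of 0.3 kcal/mol to the computed -15.4 kcal/mol, inside that rule's margin of 0.7 kcal/mol; on this step the class's rule is the closer of the two.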